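Bonds to make and break, read off `COC(=O)[C:8](/[CH:1]=[N:5]/c1ccoc1)=[N+:6]=[N-:4]>>COC(=O)[c:8]1[cH:1][n:5](-c2ccoc2)[n:4][n:6]1`: N5-N4 is the new bond, and no bond is lost outright. As drawn, from left to right, this step is a ring closure of an alpha-diazoimine to a 1,2,3-triazole. The reactant is an open-chain diazoimine. C8 carries the ester group and is bonded to C1 and to the diazo unit, in which N6 stands next to C8 and N4 is the terminal nitrogen. N6 bears a formal plus charge, N4 a formal minus charge. C1 carries one hydrogen and is double-bonded to N5. N5 carries a furan ring, attached through a beta carbon. The product is a neutral triazole. Its ring has five members, three of them adjacent nitrogens. N5-N4 closes that ring, joining the terminal nitrogen of the diazo unit to the imine nitrogen. N5 ends up with three neighbours: C1, N4 and the furan carbon. N5-C1 drops to a single bond. C1-C8 gains double-bond character, and C8-N6 drops to a single bond. The formal charges of the reactant are gone, with N6 and N4 now both uncharged ring nitrogens. Each reaction energy is taken between the reactant and the product, each at its lowest located minimum; the energies are electronic, in the gas phase; both levels are run on one set of geometries, from B3LYP-D3(BJ)/def2-SVP. For this step the calculation gives a reaction energy of -14.4 kcal/mol at M06-2X/def2-TZVP and of -17.2 kcal/mol at ωB97M-V/def2-TZVP: a shift of -2.8 kcal/mol. Within the class, over 92 counted steps, the median shift is -2.4 kcal/mol and eight of ten fall between -2.9 kcal/mol and -1.8 kcal/mol; among those counted, this step lies inside that span. With a further step of this class in hand, take 2.4 kcal/mol off the value at M06-2X/def2-TZVP, and the result estimates its reaction energy at ωB97M-V/def2-TZVP; the margin is 0.6 kcal/mol, that span's farthest reach from its median; it is the shift's spread that the margin measures: how near either level comes to the true value is another matter. This step by the rule: -14.4 kcal/mol less 2.4 kcal/mol comes to -16.8 kcal/mol, where ωB97M-V/def2-TZVP gives -17.2 kcal/mol; the difference, 0.4 kcal/mol, is inside the margin.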